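The one bond that has to break in `C[C@:4]1(C2OCCO2)[CH:9]=[CH:7][C:1]1=O>>C/[C:4](C1OCCO1)=[CH:9]\[CH:7]=[C:1]=O` is C1-C4, and no new bond forms between atoms. As drawn, from left to right, this step is an electrocyclic ring opening of a cyclobutenone to a vinylketene. The reactant holds a four-membered ring of carbon atoms with a ketone in it. Reading the drawing around that ring, C9-C4 rises to a double bond, C1-C7 rises to a double bond, and C7-C9 drops to a single bond. The oxygen on C1 stays in place, and C1 ends as the central carbon of the ketene unit. C4 is the quaternary carbon: it bears a methyl group and a dioxolane ring, joined through the carbon that lies between the oxygen atoms of that ring. Both groups therefore sit directly on one end of the bond that breaks, and the carbonyl group forms the other end.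

Several questions are open from the drawing alone. How far has C1-C4 stretched at the saddle point? How much of its bond order has gone, and where do the other ring bonds stand by then? Does charge shift between the two carbon atoms that part? In what comes, the bond orders are of Wiberg's kind, in the IAO basis and the charges are IAO charges, at B3LYP-D3(BJ)/def2-SVP.

Take the breaking bond. The calculation starts from C1-C4 measuring 1.58 Å at the reactant end of the path and arrives at C1-C4 measuring 2.13 Å at the transition state. Its bonding at that point comes to a bond order of 0.40 for C1-C4. C1-C4 has covered 59% of the way to its product bond order. Around the rest of the ring, the optimised saddle point carries a bond order of 1.35 for C1-C7, a bond order of 1.31 for C9-C4 and a bond order of 1.42 for C7-C9.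

What of the charges at the two parting carbon atoms? The carbonyl carbon carries 0.38 e on C1 at the reactant end of the path and 0.38 e on C1 at the transition state. The quaternary carbon, for its part, carries -0.04 e on C4 at the reactant end of the path and -0.09 e on C4 at the transition state.

Where between reactant and product does the saddle point lie, and does the change come in one movement or several? The transition state is central, and along the path the bonds change in one stage.

That leaves the energies. Throughout, read every energy as electronic energy at ωB97M-V/def2-TZVP on geometries from B3LYP-D3(BJ)/def2-SVP in the gas phase unless the sentence names something else, and every barrier as measured from the minimum at the reactant end of the path. How high is the saddle point? The calculation gives a barrier of 30.9 kcal/mol in electronic energy above the minimum at the reactant end of the path at ωB97M-V/def2-TZVP//B3LYP-D3(BJ)/def2-SVP in the gas phase. And where does the step end? In the computed profile it ends with a reaction energy in electronic energy between the minima at the two ends of the path at ωB97M-V/def2-TZVP//B3LYP-D3(BJ)/def2-SVP in the gas phase that comes to -1.8 kcal/mol.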